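What could the forecaster see, and what stayed hidden from it? It saw the structures and the bonds that change, and it saw no number of the calculation. The reaction in question is `OC[c:1]1[n:8][n:3][cH:10][n:11][n:4]1.C[C:5]#[CH:9]>>C[C:5]1=[CH:9][C@:1]2(CO)[N:8]=[N:3][C@H:10]1[N:11]=[N:4]2`. The step drawn here, read from left to right, is a Diels-Alder reaction of an azine with an alkyne. Partner A is `OC[c:1]1[n:8][n:3][cH:10][n:11][n:4]1`, which bears C1, N3, N4, N8, C10 and N11, and partner B is `[CH:9]#[C:5]C`, which bears C5 and C9.

The ring of partner A has six atoms, four of them nitrogen. C1 and C10 stand apart in it, with two nitrogens between them on each side. C1 carries the hydroxymethyl group and C10 a hydrogen, while in partner B, C5 carries the methyl group and C9 a hydrogen. Two bonds form, C1-C9 and C10-C5, while C5-C9 drops from a triple to a double bond, and the product is a bridged bicycle with N8-N3 and N4-N11 drawn as double bonds. Three things have to be known: how long the forming bonds are at the transition state, how far the change has gone there, and how high the barrier is.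

The forecaster pictured the alkyne donating into an empty orbital of the ring concentrated on C1 and C10. The forecaster reasoned that the methyl group on C5 would push electron density onto C9, and that C5 would stay a little farther from C10 than C9 from C1. The forecaster concluded that the transition state would be central on the path. For the barrier, the forecaster reasoned that the methyl group should lower it somewhat relative to the parent alkyne, and that the hydroxymethyl group on the ring would do little.

Distances come first: how close do the carbons get? On the C1 side, the optimised structure has C1-C9 at 2.10 Å at the transition state. The forecast of 2.18 Å for C1-C9 proved 0.08 Å too long, which counts as a hit. At the C10 end, the same structure has C10-C5 at 2.24 Å. The forecast of 2.32 Å for C10-C5 proved 0.08 Å too long, which counts as a hit. The finished bonds have C1-C9 at 1.49 Å at the product end of the path and C10-C5 at 1.50 Å.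

How much of each new bond exists at the saddle point? By bond order is meant the Wiberg bond order in the IAO basis, by charge the IAO charge, at B3LYP-D3(BJ)/def2-SVP. C1-C9 has made 34% of its change in bond order at the transition state, and C10-C5 has made 29% of its change in bond order. On average the two forming bonds stand at 31% of their change in bond order. As for the place on the path, the blind forecast that the transition state would be central does not hold: this is an early transition state.

What of the rest of the molecule? Within the ring, the computed structure has a bond order of 1.60 for N4-N11 at the transition state and a bond order of 1.58 for N8-N3. Along the path the bonds change in one stage. Does charge pass between the partners? Partner B has given up 0.12 e of charge at the transition state, and partner A has taken up 0.12 e of charge at the transition state. Which pair of frontier orbitals stands nearer? The gap from the HOMO of partner A to the LUMO of partner B at B3LYP-D3(BJ)/def2-SVP, 8.2 eV, is larger than the gap from the HOMO of partner B to the LUMO of partner A at B3LYP-D3(BJ)/def2-SVP, 3.9 eV.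

What remains is the cost. Unless something else is named, barriers are counted from the separated molecules and given in electronic energy, in the gas phase, at ωB97M-V/def2-TZVP//B3LYP-D3(BJ)/def2-SVP. Bending the partners into their transition-state shapes has a price: the electronic distortion energy of partner A at B3LYP-D3(BJ)/def2-SVP in the gas phase, 20.1 kcal/mol, is larger than that of partner B, 10.4 kcal/mol. Against it stands an electronic interaction energy of -19.7 kcal/mol between the two distorted partners at the transition state at B3LYP-D3(BJ)/def2-SVP in the gas phase. Between the two ends of the step lies a -40.5 kcal/mol reaction energy between the separate, relaxed molecules of the two sides, in electronic energy at ωB97M-V/def2-TZVP//B3LYP-D3(BJ)/def2-SVP in the gas phase. One figure for the height is a 10.7 kcal/mol barrier above the separated molecules, in electronic energy at B3LYP-D3(BJ)/def2-SVP in the gas phase. The figure to judge by is a 14.9 kcal/mol barrier above the separated molecules, in electronic energy at ωB97M-V/def2-TZVP//B3LYP-D3(BJ)/def2-SVP in the gas phase. The blind forecast of 22.0 kcal/mol for the barrier in electronic energy above the separated molecules at ωB97M-V/def2-TZVP//B3LYP-D3(BJ)/def2-SVP in the gas phase proved 7.1 kcal/mol too high.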